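`C[C@H:1]1[CH:9]=[C:8](C=O)[CH2:6][C:5]1=[O:7]>>C/[CH:1]=[CH:9]/[C:8](C=O)=[CH2:6].[C-:5]#[O+:7]`

`C[C@@H:1]1[CH:9]=[C:8](c2ncco2)[CH2:6][C:5]1=[O:7]>>C/[CH:1]=[CH:9]/[C:8](c1ncco1)=[CH2:6].[C-:5]#[O+:7]`

Each of the two reactions drawn here, read from left to right, is a cheletropic loss of carbon monoxide from a cyclic ketone to a diene.

Between the two starting materials one thing is different: the formyl member has a formyl group on C8, and the oxazol-2-yl member has an oxazol-2-yl ring there, a five-membered ring of three carbons, one nitrogen and one oxygen, joined to C8 through the carbon between its nitrogen and oxygen. Everything else is shared, except that C1 is drawn with opposite configurations in the two; the hand is arbitrary, since either enantiomer of each ketone reacts with the same barrier. Each molecule is a five-membered ring ketone: C5 is the carbonyl carbon with O7 on it, C1 carries a methyl group and a hydrogen, C6 is a methylene, and C9 and C8 are joined by the ring's double bond. In both members C1-C5 and C6-C5 break. C5 leaves with O7 as carbon monoxide, and C5-O7 rises to a triple bond. The other four ring atoms open into a chain: C1-C9 rises to a double bond, C8-C6 rises to a double bond, and C9-C8 drops to a single bond. The changed group stands on C8. C8 keeps all its neighbours and is bonded to C6, one of the two atoms whose bond to C5 breaks. Besides carbon monoxide, each reaction gives a diene running C1, C9, C8, C6, with the methyl group on C1, the changed group on C8, and C6 as its methylene end.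

The zero of both barriers is the reactant at its lowest located minimum; each structure is the one optimised at B3LYP-D3(BJ)/def2-SVP, whatever the level of its energy; two barriers that lie 1.0 kcal/mol or less apart count as too close to call; the numbers compared are electronic energies in the gas phase.

At B3LYP-D3(BJ)/def2-SVP one finds a barrier of 49.6 kcal/mol for the formyl member and of 51.4 kcal/mol for the oxazol-2-yl member: the formyl member has the lower one, by 1.8 kcal/mol.

The barriers at ωB97M-V/def2-TZVP are 52.9 kcal/mol for the formyl member and 54.3 kcal/mol for the oxazol-2-yl member: the two lie 1.4 kcal/mol apart, and the formyl member has the lower barrier.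

The change from B3LYP-D3(BJ)/def2-SVP to ωB97M-V/def2-TZVP moves the formyl member's barrier by +3.3 kcal/mol and the oxazol-2-yl member's by +2.9 kcal/mol; the gap between the two, counted as the oxazol-2-yl member's barrier less the formyl member's, changes from +1.8 kcal/mol to +1.4 kcal/mol, by 0.4 kcal/mol.

Among 320 counted pairs that 264 reactions of the class form, by size, the median move is 2.5 kcal/mol for a barrier and 0.4 kcal/mol for a gap, and eight gaps of ten move by 0.8 kcal/mol or less; the order that is called at B3LYP-D3(BJ)/def2-SVP, in 131 pairs, stands at ωB97M-V/def2-TZVP in 107, is turned round in none and is too close to call in 24; this pair is one of those counted.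

Where a further pair of the class comes in, the estimate of the gap at ωB97M-V/def2-TZVP is the gap at B3LYP-D3(BJ)/def2-SVP, to within 0.8 kcal/mol in eight cases of ten; against a gap's 0.4 kcal/mol, a barrier's own median move is 2.5 kcal/mol: twice as much or more; these numbers leave aside how near either level comes to the truth.

With 0.4 kcal/mol, the move of this pair's gap lies within the 0.8 kcal/mol that eight of ten keep; the formyl member has the lower barrier at B3LYP-D3(BJ)/def2-SVP and at ωB97M-V/def2-TZVP alike: the order holds.

How often such an estimate holds was counted on some computed cases of the class; for further cases it may hold less often.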